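`C[C@:2]1([CH:6]=O)[CH:7]=[CH:5][CH:3]=[C:9]1C(=O)C(F)(F)F`

Let us start with what stands on the board. The molecule has a five-membered carbon ring. C2 is the one ring atom with no double bond, and it carries a methyl group and the formyl group, whose carbon is C6. Its ring neighbours are C7 and C9, and C9 bears the trifluoroacetyl group. C7 is double-bonded to C5, and C3 is double-bonded to C9. The step as drawn is `C[C@:2]1([CH:6]=O)[CH:7]=[CH:5][CH:3]=[C:9]1C(=O)C(F)(F)F>>C[C:2]1=[C:9](C(=O)C(F)(F)F)[CH:3]=[CH:5][C@@H:7]1[CH:6]=O`.

As drawn, from left to right, this step is a [1,5]-sigmatropic shift of an acyl group around a cyclopentadiene ring.

We can read the changes off the two structures. C6-C7 forms and C6-C2 breaks. C2-C9 rises to a double bond, and so does C5-C3. C7-C5 drops to a single bond, and C3-C9 does too.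

So how high is the saddle point between these two structures? When we say "the barrier", which number do we mean? How far does that number move with the kind of energy, and how far with the method? And where does the step end?

We need a convention before any energy: what follows is electronic energy at ωB97M-V/def2-TZVP on geometries from B3LYP-D3(BJ)/def2-SVP in the gas phase wherever nothing else is named, with each barrier counted from the reactant at its lowest located minimum. On that footing we start from a barrier in electronic energy above the reactant at its lowest located minimum at ωB97M-V/def2-TZVP//B3LYP-D3(BJ)/def2-SVP in the gas phase that comes to 14.6 kcal/mol.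

Now we go through the kinds of energy. Adding zero-point energy, we have a barrier in electronic energy with zero-point energy above the reactant at its lowest located minimum at ωB97M-V/def2-TZVP//B3LYP-D3(BJ)/def2-SVP in the gas phase that comes to 13.7 kcal/mol. Passing to enthalpy, we write down a barrier in enthalpy above the reactant at its lowest located minimum at ωB97M-V/def2-TZVP//B3LYP-D3(BJ)/def2-SVP in the gas phase that comes to 13.4 kcal/mol. The same move has its own size on the method that built the geometries: going from electronic energy to enthalpy at B3LYP-D3(BJ)/def2-SVP in the gas phase lowers the barrier, counted from the reactant at its lowest located minimum, by 1.2 kcal/mol.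

Next comes free energy. The free energy of activation is the difference in Gibbs free energy between the transition state and the reactant, with thermal enthalpy and entropy included for both at a chosen temperature and standard state. The calculation has a barrier in free energy (harmonic, 1 atm) above the reactant at its lowest located minimum at ωB97M-V/def2-TZVP//B3LYP-D3(BJ)/def2-SVP in the gas phase that comes to 14.0 kcal/mol. Treating the low modes separately, we reach a barrier in free energy (low modes after Grimme, 1 atm) above the reactant at its lowest located minimum at ωB97M-V/def2-TZVP//B3LYP-D3(BJ)/def2-SVP in the gas phase that comes to 13.9 kcal/mol. We then change the standard state, and the harmonic treatment has a barrier in free energy (harmonic, 1 M) above the reactant at its lowest located minimum at ωB97M-V/def2-TZVP//B3LYP-D3(BJ)/def2-SVP in the gas phase that comes to 14.0 kcal/mol. With both changes in place, we arrive at a barrier in free energy (low modes after Grimme, 1 M) above the reactant at its lowest located minimum at ωB97M-V/def2-TZVP//B3LYP-D3(BJ)/def2-SVP in the gas phase that comes to 13.9 kcal/mol. On the method of the geometries, going from electronic energy to free energy (low modes after Grimme, 1 M) at B3LYP-D3(BJ)/def2-SVP in the gas phase moves the barrier, counted from the reactant at its lowest located minimum, by 0.7 kcal/mol, which counts as about the same.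

Now we hold the geometries fixed and change only the method. With the saddle point and the minima on both sides kept as optimised at B3LYP-D3(BJ)/def2-SVP, the barrier in electronic energy above the reactant at its lowest located minimum in the gas phase comes to 14.4 kcal/mol at B3LYP-D3(BJ)/def2-SVP, 14.1 kcal/mol at B3LYP-D3(BJ)/def2-TZVP, 13.5 kcal/mol at M06-2X/6-311+G(d,p) and 14.6 kcal/mol at ωB97M-V/def2-TZVP. Each new method also has its offset from the method of the geometries. For the first, set against B3LYP-D3(BJ)/def2-SVP, B3LYP-D3(BJ)/def2-TZVP//B3LYP-D3(BJ)/def2-SVP moves the barrier, counted from the reactant at its lowest located minimum, by 0.3 kcal/mol, which counts as about the same, both in electronic energy in the gas phase. For the second, set against B3LYP-D3(BJ)/def2-SVP, M06-2X/6-311+G(d,p)//B3LYP-D3(BJ)/def2-SVP moves the barrier, counted from the reactant at its lowest located minimum, by 0.9 kcal/mol, which counts as about the same, both in electronic energy in the gas phase.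

That leaves the end of the step. The path closes with a 0.7 kcal/mol reaction energy in electronic energy between the minima at the two ends of the path at ωB97M-V/def2-TZVP//B3LYP-D3(BJ)/def2-SVP in the gas phase. The method of the geometries has a 1.5 kcal/mol reaction energy in electronic energy between the minima at the two ends of the path at B3LYP-D3(BJ)/def2-SVP in the gas phase.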